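The bonds to be made in `Cl[C:2]#[N+:8][O-:7].CC[C:9]#[C:1]C(=O)OC>>CC[c:9]1[c:2](Cl)[n:8][o:7][c:1]1C(=O)OC` are C2-C9 and O7-C1, and the drawing has none that breaks outright. The step drawn here, read from left to right, is a 1,3-dipolar cycloaddition of a nitrile oxide to an alkyne. The nitrile oxide on the left is a short chain: chlorine stands on C2, C2 is triply bonded to N8, and N8 is singly bonded to O7, with a formal positive charge on N8 and a formal negative charge on O7. The alkyne has its triple bond between C9 and C1, and its two carbons bear different groups: an ethyl group on C9 and a methyl ester group on C1. The product side holds one neutral molecule, an isoxazole, whose five-membered ring runs through C1, C9, C2, N8 and O7. Both new bonds start from the two ends of the three-atom chain C2, N8, O7 and end on the alkyne carbons. C2-C9 joins the carbon bearing chlorine to the carbon bearing the ethyl group, and O7-C1 joins the oxygen to the carbon bearing the ester group. The formal charges on N8 and O7 are absent from the product, and neither C2-N8 nor C9-C1 is drawn there as a triple bond. A reaction energy is the difference between the separate, relaxed molecules of the two sides; the comparison is of electronic energies in the gas phase; one set of geometries, optimised at B3LYP-D3(BJ)/def2-SVP, serves both levels. For this step the calculation gives a reaction energy of -92.4 kcal/mol at B3LYP-D3(BJ)/def2-SVP and of -95.8 kcal/mol at ωB97M-V/def2-TZVP; the shift is -3.4 kcal/mol. Among the 231 steps counted for this class, the shift has its median at -3.5 kcal/mol; -4.5 kcal/mol to -2.6 kcal/mol holds eight of ten; this step, one of those counted, lies inside that span. For a further step in this class, the class's rule gives its reaction energy at ωB97M-V/def2-TZVP as the one at B3LYP-D3(BJ)/def2-SVP less 3.5 kcal/mol; the margin is 1.0 kcal/mol, as far as that span reaches from the median; that margin is on the change of level alone. On this step: -92.4 kcal/mol less 3.5 kcal/mol gives -95.9 kcal/mol; at ωB97M-V/def2-TZVP the calculation gives -95.8 kcal/mol; the difference, 0.1 kcal/mol, is inside the margin.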